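All eight paths share the same start: the diene `Br[c:9]1[cH:2][cH:4]o[cH:8]1` and the dienophile `O=C1C=CC(=O)[CH:11]=[C:3]1Br`. In the diene, oxygen joins C4 and C8, the two ends, while C2 and C9 are the inner carbons, with bromine on C9. Every path joins C4 and C8 to the two carbons of one double bond of the dienophile: two bonds form, and the reacting atoms make a ring of six atoms. On the diene side, C4-C2 and C9-C8 drop to single bonds and C2-C9 rises to a double bond. The reacting double bond of the dienophile drops to a single bond.

Here the paths part. The six-membered ring of the dienophile holds two carbon-carbon double bonds. In the labelling above, C11-C3 is the one with bromine on C3. Labelled for the other one, the same molecule is `O=C1C=C(Br)C(=O)[CH:6]=[CH:1]1`, and C1-C6 has hydrogen on both carbons. Path 5, path 6, path 7 and path 8 use C11-C3; path 1, path 2, path 3 and path 4 use C1-C6.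

Each double bond can also meet the diene in two orientations. Path 7 and path 8 make C4-C11 and C8-C3; path 5 and path 6 make C4-C3 and C8-C11. Path 1 and path 2 make C4-C1 and C8-C6; path 3 and path 4 make C4-C6 and C8-C1. Within each pair the bonds are the same and only the geometry of approach differs: path 7, path 5, path 3 and path 1 are endo, and path 8, path 6, path 4 and path 2 are exo.

Open questions: how far have the new bonds come at each transition state? Are the two new bonds of a path equally far along? How high is each barrier, and can any one of the eight be named as the lowest?

A note for reading the progress figures: the bond orders are of Wiberg's kind, in the IAO basis, at B3LYP-D3(BJ)/def2-SVP.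

Path 7 is endo on C11-C3. The optimised structure shows lengths of 1.97 Å for C4-C11 and 2.20 Å for C8-C3 at the transition state of path 7, and the two forming bonds have made 48% of their change in bond order on average. Path 2 is exo on C1-C6, and its geometry has lengths of 2.12 Å for C4-C1 and 2.05 Å for C8-C6 at the transition state of path 2, while the two forming bonds have made 49% of their change in bond order on average. Path 3 stays on C1-C6 in the other orientation, endo, with lengths of 2.10 Å for C4-C6 and 2.05 Å for C8-C1 at the transition state of path 3, and the two forming bonds have made 49% of their change in bond order on average. Path 6 returns to C11-C3, exo, and the calculation finds lengths of 2.42 Å for C4-C3 and 1.85 Å for C8-C11 at the transition state of path 6, and the two forming bonds have made 47% of their change in bond order on average. Path 4, the exo partner of path 3, has lengths of 2.20 Å for C4-C6 and 1.99 Å for C8-C1 at the transition state of path 4, and the two forming bonds have made 48% of their change in bond order on average. Path 1, the endo partner of path 2, comes with lengths of 2.06 Å for C4-C1 and 2.09 Å for C8-C6 at the transition state of path 1, and the two forming bonds have made 49% of their change in bond order on average. Path 5, the endo partner of path 6, shows lengths of 2.19 Å for C4-C3 and 1.98 Å for C8-C11 at the transition state of path 5, and the two forming bonds have made 48% of their change in bond order on average. Path 8, the exo partner of path 7, has lengths of 1.88 Å for C4-C11 and 2.38 Å for C8-C3 at the transition state of path 8, and the two forming bonds have made 47% of their change in bond order on average.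

Now the energies. Unless something else is named, barriers are counted from the separated molecules and given in electronic energy, in the gas phase, at ωB97M-V/def2-TZVP//B3LYP-D3(BJ)/def2-SVP. For the eight paths, in rising order of the barrier in electronic energy above the separated molecules at ωB97M-V/def2-TZVP//B3LYP-D3(BJ)/def2-SVP in the gas phase: path 3, 12.6 kcal/mol, and path 1, 12.8 kcal/mol, about the same; path 2, 14.1 kcal/mol, and path 4, 14.2 kcal/mol, about the same; path 7, 15.4 kcal/mol, and path 5, 15.5 kcal/mol, and path 6, 16.4 kcal/mol, about the same; path 8, 17.8 kcal/mol. The series spans a range of 5.2 kcal/mol between the lowest and the highest value of the barrier in electronic energy above the separated molecules at ωB97M-V/def2-TZVP//B3LYP-D3(BJ)/def2-SVP in the gas phase in the series.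

On path 3 and path 1, the barrier in electronic energy above the separated molecules at ωB97M-V/def2-TZVP//B3LYP-D3(BJ)/def2-SVP in the gas phase of path 1 and that of path 3 lie 0.2 kcal/mol apart, which counts as about the same. The verdict for this pair: path 3 and path 1 lie too close to name a winner.

On to the transition states themselves. Where do they sit along their paths? The transition state is central in all eight paths.

And how evenly do the two new bonds share the work? Path 7 has a synchronicity of 0.85 at the transition state of path 7. Path 2 has a synchronicity of 0.96 at the transition state of path 2, and at the transition state of path 2, C8-C6 and C4-C1 are about equally far along. Path 3 has a synchronicity of 0.96 at the transition state of path 3, and C8-C1 and C4-C6 are about equally far along at the transition state of path 3. Path 6 has a synchronicity of 0.64 at the transition state of path 6, and at the transition state of path 6, C4-C3 is less advanced than C8-C11. Path 4 has a synchronicity of 0.88 at the transition state of path 4. Path 1 has a synchronicity of 0.99 at the transition state of path 1, and C4-C1 and C8-C6 are about equally far along at the transition state of path 1. Path 5 has a synchronicity of 0.84 at the transition state of path 5. Path 8 has a synchronicity of 0.69 at the transition state of path 8, and at the transition state of path 8, C4-C11 is further along than C8-C3.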